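Start with what the drawing shows. In `O=[C:5](CO)[C:2]#[N:3]` the carbonyl carbon C5 carries three things: its oxygen, a hydroxymethyl group, and the cyano group, attached through its carbon C2. The nitrogen N3 sits at the outer end of that group, joined to C2 alone. In the product `O=[C:5](CO)[N+:3]#[C-:2]` the same two atoms are turned round: N3 is now the atom bonded to C5 and bears a formal positive charge, while C2 stands at the end with a formal negative charge. The carbonyl oxygen and the hydroxymethyl group are drawn the same on both sides.

What has to happen, then? C5-C2 breaks and C5-N3 forms, and nothing leaves the molecule. At the saddle point the reacting atoms C5, C2 and N3 form a ring of three atoms. The saddle point and the minima on both sides of it were optimised at B3LYP-D3(BJ)/def2-SVP in the gas phase; every other level named below is a single point on those geometries.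

A sceptic asks at once what a barrier means here, and from where it is counted. The convention comes before any number: barriers are counted from the minimum at the reactant end of the path; unless something else is named they are given in electronic energy, in the gas phase, at B3LYP-D3(BJ)/def2-SVP.

How high is the step at the geometry's own level, and what do the other three levels give for it? For this migration of the cyano group, on the geometries optimised at B3LYP-D3(BJ)/def2-SVP, the saddle point's and those of the minima on both sides, the barrier in electronic energy above the minimum at the reactant end of the path in the gas phase comes to 46.1 kcal/mol at B3LYP-D3(BJ)/def2-SVP, 46.3 kcal/mol at B3LYP/def2-SVP, 41.4 kcal/mol at M06-2X/def2-TZVP and 40.9 kcal/mol at ωB97M-V/def2-TZVP.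

What lies between the two ends of the path? At the geometry's own level the calculation finds a reaction energy of 11.2 kcal/mol in electronic energy between the minima at the two ends of the path at B3LYP-D3(BJ)/def2-SVP in the gas phase. The single point that leaves the dispersion term out yields a reaction energy of 11.4 kcal/mol in electronic energy between the minima at the two ends of the path at B3LYP/def2-SVP//B3LYP-D3(BJ)/def2-SVP in the gas phase. Next comes a reaction energy of 10.4 kcal/mol in electronic energy between the minima at the two ends of the path at M06-2X/def2-TZVP//B3LYP-D3(BJ)/def2-SVP in the gas phase. The fourth level has a reaction energy of 10.7 kcal/mol in electronic energy between the minima at the two ends of the path at ωB97M-V/def2-TZVP//B3LYP-D3(BJ)/def2-SVP in the gas phase.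

Now the shifts of the barrier, in the same order of levels. What does the dispersion term do by itself? Here, at B3LYP-D3(BJ)/def2-SVP, in electronic energy, the D3(BJ) dispersion term moves the barrier, counted from the minimum at the reactant end of the path, by 0.2 kcal/mol, which counts as about the same. What does the third level change? For the same saddle point, set against B3LYP-D3(BJ)/def2-SVP, M06-2X/def2-TZVP//B3LYP-D3(BJ)/def2-SVP lowers the barrier, counted from the minimum at the reactant end of the path, by 4.7 kcal/mol, both in electronic energy in the gas phase. And the fourth? For the last of the four, set against B3LYP-D3(BJ)/def2-SVP, ωB97M-V/def2-TZVP//B3LYP-D3(BJ)/def2-SVP lowers the barrier, counted from the minimum at the reactant end of the path, by 5.2 kcal/mol, both in electronic energy in the gas phase.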